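In `C[C:4](=O)[C@:1]1(C)[CH:5]=[CH:7][C:9](Cl)=[CH:6]1` the ring carbon C1 carries a methyl group and an acetyl group, the latter bonded through its carbonyl carbon C4. C6 stands next to C1 with one hydrogen and is double-bonded to C9, which bears the chlorine. C5 is the other neighbour of C1 and is double-bonded to C7.

What changes across the step? The reaction as drawn is `C[C:4](=O)[C@:1]1(C)[CH:5]=[CH:7][C:9](Cl)=[CH:6]1>>C[C:4](=O)[C@@H:6]1[C:1](C)=[CH:5][CH:7]=[C:9]1Cl`. C4-C6 forms and C4-C1 breaks. In the ring, C1-C5 rises to a double bond, C9-C7 rises to a double bond, C6-C9 drops to a single bond and C7-C5 drops to a single bond.

The step drawn here, read from left to right, is a [1,5]-sigmatropic shift of an acyl group around a cyclopentadiene ring.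

What might one foresee from these structures? The forecaster pictured a bridged transition state with C4 bonded partly to both C1 and C6. It reasoned that the carbonyl carbon should accept electron density from the diene and stabilise that bridge. The methyl group on C1 should weaken the breaking bond slightly, and the chlorine on C9 should have only a minor inductive effect. The forecaster expected a barrier below that of a hydrogen shift in such a ring.

The forecaster also expected a product below the reactant in energy. The new diene should be the better stabilised one, since the methyl group would stand on a double-bond carbon. It reasoned that losing the quaternary centre at C1 should help as well.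

How high is the barrier? The level is ωB97M-V/def2-TZVP//B3LYP-D3(BJ)/def2-SVP in the gas phase and the energies are given in electronic energy, unless something else is named; a barrier is counted from the reactant at its lowest located minimum. The calculation places the saddle point at a barrier of 22.3 kcal/mol in electronic energy above the reactant at its lowest located minimum at ωB97M-V/def2-TZVP//B3LYP-D3(BJ)/def2-SVP in the gas phase. The blind forecast of 22.0 kcal/mol for the barrier in electronic energy above the reactant at its lowest located minimum at ωB97M-V/def2-TZVP//B3LYP-D3(BJ)/def2-SVP in the gas phase came out 0.3 kcal/mol too low, which counts as a hit.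

Does that height depend on the kind of energy? Counting zero-point motion yields a barrier of 21.5 kcal/mol in electronic energy with zero-point energy above the reactant at its lowest located minimum at ωB97M-V/def2-TZVP//B3LYP-D3(BJ)/def2-SVP in the gas phase.

The enthalpy of activation is the heat needed at constant pressure to bring the reactant to the saddle point, with vibrational and thermal energy included and entropy left aside. For this step that quantity is a barrier of 21.2 kcal/mol in enthalpy above the reactant at its lowest located minimum at ωB97M-V/def2-TZVP//B3LYP-D3(BJ)/def2-SVP in the gas phase.

Free energy comes next, with a barrier of 22.2 kcal/mol in free energy (harmonic, 1 atm) above the reactant at its lowest located minimum at ωB97M-V/def2-TZVP//B3LYP-D3(BJ)/def2-SVP in the gas phase. Going from electronic energy to free energy (harmonic, 1 atm) at B3LYP-D3(BJ)/def2-SVP in the gas phase moves the barrier, counted from the reactant at its lowest located minimum, by 0.1 kcal/mol, which counts as about the same. With the low modes treated after Grimme, the step shows a barrier of 21.8 kcal/mol in free energy (low modes after Grimme, 1 atm) above the reactant at its lowest located minimum at ωB97M-V/def2-TZVP//B3LYP-D3(BJ)/def2-SVP in the gas phase. Changing the standard state brings a barrier of 22.2 kcal/mol in free energy (harmonic, 1 M) above the reactant at its lowest located minimum at ωB97M-V/def2-TZVP//B3LYP-D3(BJ)/def2-SVP in the gas phase and a barrier of 21.8 kcal/mol in free energy (low modes after Grimme, 1 M) above the reactant at its lowest located minimum at ωB97M-V/def2-TZVP//B3LYP-D3(BJ)/def2-SVP in the gas phase.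

Where does the step lead? The path ends in a reaction energy in electronic energy between the minima at the two ends of the path at ωB97M-V/def2-TZVP//B3LYP-D3(BJ)/def2-SVP in the gas phase that comes to -2.7 kcal/mol. The geometry method has a reaction energy in electronic energy between the minima at the two ends of the path at B3LYP-D3(BJ)/def2-SVP in the gas phase that comes to -4.1 kcal/mol. The step also shows a reaction energy in electronic energy between the separate, relaxed molecules of the two sides at ωB97M-V/def2-TZVP//B3LYP-D3(BJ)/def2-SVP in the gas phase that comes to -2.6 kcal/mol. The blind forecast of -4.0 kcal/mol for the reaction energy in electronic energy between the separate, relaxed molecules of the two sides at ωB97M-V/def2-TZVP//B3LYP-D3(BJ)/def2-SVP in the gas phase came out 1.4 kcal/mol too low, which counts as a hit.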